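In the step `[H]/N=[C:8](\[N:7]=[C:1](/C)O)[O:4]C>>C[O:4][C:1](C)(O)[N:7]=[C:8]=N`, C8 carries the methoxy oxygen O4 and an imino nitrogen that bears one hydrogen, while C1 carries a methyl group and a hydroxyl group. N7 stands between these two carbons, joined to C8 by a single bond and to C1 by a double bond. Its class: steps of two public data sets, computed anew, in which bonds between the same elements form, break and change their order in the same pattern.

What kind of molecule is the reactant? It is a neutral open chain with no ring and no formal charge. The backbone runs from the imino nitrogen through C8 and N7 to C1, and double bonds alternate along it. One end of the chain holds the imino hydrogen, and the carbon at the other end holds the methyl and hydroxyl groups.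

Which bonds change? C8-O4 breaks and C1-O4 forms, so O4 and its methyl group pass from C8 to C1, the two carbons flanking N7. C1-N7 drops to a single bond. C8-N7 rises to a double bond. One bond forms, one breaks, and two change their order.

What stays as drawn? The hydroxyl group remains on C1, the methyl group remains on C1, and the imino nitrogen keeps its hydrogen.

What shape do the reacting atoms take at the saddle point? C1, N7, C8 and O4 form a ring of four atoms there.

What is new in the product `C[O:4][C:1](C)(O)[N:7]=[C:8]=N`? C1 now bears the methoxy group beside its methyl and hydroxyl groups. C8 bears no oxygen and has two double bonds, one to each nitrogen.

Gas phase, electronic energies, barriers from the minimum at the reactant end of the path; the geometries come from B3LYP-D3(BJ)/def2-SVP.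

The barrier of this step: 49.3 kcal/mol at B3LYP/def2-SVP; 48.6 kcal/mol at B3LYP-D3(BJ)/def2-SVP; the move, -0.7 kcal/mol. Eight of ten of the 72 steps of its class computed alike show a move between -1.3 kcal/mol and -0.2 kcal/mol, with a median of -0.7 kcal/mol: this step lies inside that span. For a next step of this class computed alike: add the class's median to the barrier at B3LYP/def2-SVP and allow for 0.6 kcal/mol: in eight of ten or more of these steps the sum lay that near the barrier at B3LYP-D3(BJ)/def2-SVP. For this step the sum is 48.6 kcal/mol and the barrier at B3LYP-D3(BJ)/def2-SVP 48.6 kcal/mol: 0.0 kcal/mol apart, within the allowance; with nothing added the two barriers lie 0.7 kcal/mol apart; this step is one of the 72 steps counted.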